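Start at the reactant end of the path, with every bond still as drawn on the left: `COC(=O)[c:4]1c(=O)o[cH:6][cH:9][cH:2]1.COC(=O)[CH:3]=[CH2:1]>>COC(=O)[C@@:4]12C(=O)O[C@@H:6]([CH:9]=[CH:2]1)[C@H:3](C(=O)OC)[CH2:1]2`. The step drawn here, read from left to right, is a Diels-Alder reaction of a 2-pyrone with an alkene.

Two molecules to keep straight. The pyrone is a six-membered ring: C4, then the lactone carbonyl carbon, the ring oxygen, C6, C9, C2 and back to C4. Written with fixed double bonds, the ring has them at C4-C2 and C9-C6, and C2-C9 is the single bond between them. So the four-carbon unit that reacts runs C4, C2, C9, C6, and its two ends are C4 and C6. The other molecule is methyl acrylate, with its double bond at C1-C3.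

Now what sits on the reacting atoms, as drawn. C4 carries no hydrogen: it bears a methyl ester and is also bonded to the lactone carbonyl carbon, so two carbonyl carbons stand directly on it. C6 carries one hydrogen and is bonded to the ring oxygen. C2 and C9 carry one hydrogen each. On the alkene, C3 bears one hydrogen and a methyl ester, and C1 is a methylene end with two hydrogens.

Then the bonds. Two bonds form, C4-C1 and C6-C3, and as drawn none breaks. C1-C3 drops to a single bond. C4-C2 and C9-C6 each drop to a single bond too, and C2-C9 rises to a double bond.

Reading the product off its structure: C4 is now a quaternary carbon, holding the ester, the lactone carbonyl carbon, C2 and C1. C6 holds its hydrogen, the ring oxygen, C9 and C3. The ester on C3 therefore stands on the carbon bonded to C6, and the methylene C1 links C3 to C4. C4 and C6 are the two bridgeheads of a bicyclic lactone, joined by three two-atom bridges: the carbonyl carbon with the ring oxygen, the alkene C2-C9, and the saturated link C1-C3. The new all-carbon ring has six members: C4, C1, C3, C6, C9, C2.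

Counted from the complex of the two partners, the energies are electronic, at B3LYP-D3(BJ)/def2-SVP in the gas phase; how far a bond has come is measured by the share made of its change in Wiberg bond order from end to end of the path. 21.5 kcal/mol is the barrier, -15.7 kcal/mol the reaction energy. The saddle point has C4-C1 at 2.17 Å (bond order 0.41) and C6-C3 at 2.19 Å (bond order 0.38). There the two forming bonds have come 41% of their way on the mean; in its class, 181 steps computed alike, the median is 40% and eight of ten lie between 37% and 43%: this step lies inside that span. Halved at the median of their reaction energies, -14.4 kcal/mol, these steps show a median of 40% at the saddle points of the more downhill half and of 41% in the other half: within a point of each other: in this class the two halves do not part; this step is of the more downhill half. Its class beside two others computed alike, in the order of their median reaction energies; each gives that median and the median of how far the bonds have come at the saddle points: a gas-phase shift of a hydrogen from oxygen to silicon within the Lewis adduct of a silylene with a single water or alcohol molecule, the second half of the insertion into the O-H bond, 101 steps: -55.2 kcal/mol, 60%; this step's class, 181 steps: -14.4 kcal/mol, 40%; a sulfoxide syn elimination, 70 steps: +1.4 kcal/mol, 50%. On a next step of this step's class allow for 3 points to either side of the class's median: eight of ten or more of its steps lie within that. For steps of this kind the more reliable ωB97M-V/def2-TZVP puts the reaction energy about 7 kcal/mol lower than B3LYP-D3(BJ)/def2-SVP does, which would make it about -23 kcal/mol for this step. At ωB97M-V/def2-TZVP the median reaction energy for this step's class would be about -21 kcal/mol in place of -14.4 kcal/mol. At ωB97M-V/def2-TZVP the median reaction energy for the sulfoxide syn elimination would be about +10 kcal/mol in place of +1.4 kcal/mol.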